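`[CH2:5]=[N+:7]=[N-:4].COC(=O)[C:9](OC(C)=O)=[CH2:2]>>COC(=O)[C@:9]1(OC(C)=O)[N:4]=[N:7][CH2:5][CH2:2]1`

Drawn here are a diazo compound, a methylene group on a chain of two nitrogens, and an alkene whose inner carbon holds a methyl ester and an acetoxy group. A five-membered ring with a nitrogen-nitrogen double bond results. Two bonds form: C5-C2 and N4-C9. Is it the carbon of the diazo methylene group whose charge turns positive by the largest amount on the way to the transition state?

To name the two molecules, partner A is `[CH2:5]=[N+:7]=[N-:4]`, which bears N4, C5 and N7, and partner B is `[CH2:2]=[C:9](OC(C)=O)C(=O)OC`, which bears C2 and C9.

For the alkene and the diazo compound, at the reactant end of the path the two partners lie side by side in one complex.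

Reactant end of the path, transition state, product end: in that order, the labelled atoms' IAO charges, at B3LYP-D3(BJ)/def2-SVP, in e: C5 -0.41, -0.26, -0.17; N7 0.24, 0.18, -0.06; N4 -0.17, -0.07, -0.13; C2 -0.27, -0.27, -0.29; C9 0.15, 0.07, 0.23.

C5 is the methylene carbon of the diazo group, with N7 as its neighbour, and on the way to the transition state C5 has become more positive by 0.15 e: the largest such shift among the labelled atoms.

Across the whole diazo unit of carbon and two nitrogens, partner A as a whole bears a net charge of +0.20 e at the transition state: it has given up that much negative charge to the other partner.

Again reactant end, transition state, product end of the path: the Wiberg orders (IAO basis, at B3LYP-D3(BJ)/def2-SVP) of the bonds that change: C5-C2 0.00, 0.41, 0.99; N4-C9 0.00, 0.18, 0.92; C5-N7 1.49, 1.28, 1.00; C2-C9 1.86, 1.49, 0.98; N7-N4 2.33, 2.35, 1.97.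

C5-C2 joins the two methylene carbons, while N4-C9 joins the terminal nitrogen to the carbon that holds the ester and the acetoxy group; of the bonds that form or break, C5-C2, which forms, has come furthest at the transition state, 41% of its change in bond order, and N4-C9, which forms, least, 19%.

Over the bonds that form or break (C5-C2 and N4-C9), and not over those that only change their order, the synchronicity at the transition state comes to 0.63; at 1 all of them would have gone through the same share of their change in bond order.

Reactant end of the path, transition state, product end: in that order, the sum of the Wiberg orders of the changing bonds that end at one atom: C5 (C5-C2 and C5-N7): 1.49, 1.69, 1.99, the transition state's neither the lowest nor the highest of the three by as much as 0.10.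

For the closure of the ring of five reacting atoms, with the methyl ester's carbonyl group s-cis to the reacting double bond beside it, the calculation finds a barrier in electronic energy above the separated molecules at ωB97M-V/def2-TZVP//B3LYP-D3(BJ)/def2-SVP in the gas phase that comes to 9.4 kcal/mol.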